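`C[N+:10](=[CH2:1])[CH-:9]/[CH:2]=[C:5](/C1CC1)[CH3:3]`

Reading the drawing first: C1 is a methylene group on N10, C3 is a methyl group on C5, and C5 also bears a cyclopropyl group. N10 carries one further methyl group and is bonded to C9. The step as drawn, with labels: `C[N+:10](=[CH2:1])[CH-:9]/[CH:2]=[C:5](/C1CC1)[CH3:3]>>C[N:10]([CH3:1])/[CH:9]=[CH:2]\[C:5](C1CC1)=[CH2:3]`. The step drawn here, read from left to right, is a [1,6] shift of hydrogen from a methyl group, cis to the dipole on the far carbon of the vinyl group, to the methylene end of a vinyl azomethine ylide, giving an N-methyl-1-aminodiene.

Left side, `[CH2:1]=[N+:10](C)[CH-:9]/[CH:2]=[C:5](\[CH3:3])C1CC1`: the vinyl azomethine ylide, with the formal positive charge on N10 and the formal negative charge on C9. N10-C1 is drawn double, C5-C2 is drawn double, and C2 links C9 to C5. Right side, `[CH2:3]=[C:5](/[CH:2]=[CH:9]\[N:10](C)[CH3:1])C1CC1`: the aminodiene, with no formal charges. N10 now carries two methyl groups, C1 being one of them, and the diene runs C9, C2, C5, C3, with the nitrogen on its end carbon C9. H3 passes from C3 to C1: H3-C1 is the new bond, and H3-C3 is lost. N10-C1 drops to a single bond, and C5-C2 drops to a single bond. C3-C5 rises to a double bond, and C2-C9 rises to a double bond. C3 ends as a methylene end of the diene, with two hydrogens, and C1 ends with three.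

The comparison is of electronic energies in the gas phase; reaction energies are differences between the reactant and the product, each at its lowest located minimum; the two levels differ in how the energy is computed, not in the structures: the geometries are those of B3LYP-D3(BJ)/def2-SVP. This step's reaction energy is -20.7 kcal/mol at B3LYP-D3(BJ)/def2-SVP and -26.2 kcal/mol at ωB97M-V/def2-TZVP: the reaction energy shifts by -5.5 kcal/mol. Among the 127 steps counted for this class, the same change of level shifts the reaction energy by -4.5 kcal/mol in the median, by -5.7 kcal/mol to -3.3 kcal/mol in eight of ten; not among those counted, this step lies inside that span. On a further step of the class, the reaction energy at ωB97M-V/def2-TZVP is estimated as the one at B3LYP-D3(BJ)/def2-SVP less 4.5 kcal/mol, usually to within 1.2 kcal/mol (how far that span reaches from its median); that margin is on the change of level alone. On this step: -20.7 kcal/mol less 4.5 kcal/mol gives -25.2 kcal/mol; the calculation at ωB97M-V/def2-TZVP has -26.2 kcal/mol; the two values lie 1.0 kcal/mol apart, inside the margin; without the median shift the two values lie 5.5 kcal/mol apart.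

How often such an estimate holds was counted on some computed cases of the class; for further cases it may hold less often.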